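Let us begin with what is drawn on the board. One partner is `C[C:9]#[N+:8][CH2-:4]`. Its C9 carries a methyl group and is joined to N8, which bears the formal positive charge, and N8 is joined in turn to C4, a methylene end with the formal negative charge. The other partner is `CCO[CH:2]=[C:6](C)C`. Here C2 carries the ethoxy group and one hydrogen, C6 carries two methyl groups, and a double bond joins C2 to C6.

Each partner brings two reacting ends, so we can join them in two ways. The methyl-bearing carbon at substituted carbon path is drawn as `C[C:9]#[N+:8][CH2-:4].CCO[CH:2]=[C:6](C)C>>CCO[C@H:2]1[CH2:4][N:8]=[C:9](C)[C:6]1(C)C`. On it C9-C6 forms and C4-C2 forms, and C6-C2 drops to a single bond. The methyl-bearing carbon at unsubstituted carbon path (here and below, "unsubstituted" means only less substituted, since C2 does carry the ethoxy group) is drawn as `C[C:9]#[N+:8][CH2-:4].CCO[CH:2]=[C:6](C)C>>CCO[C@H:2]1[C:9](C)=[N:8][CH2:4][C:6]1(C)C`. There C9-C2 forms and C4-C6 forms, and C2-C6 drops to a single bond. Both paths start from the same two molecules, and both end in a ring with a double bond between N8 and C9.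

Which pairing should we pick from the structures alone? The forecaster reasoned that C4 would be the nucleophilic end of the dipole and C9 its electrophilic end. It reasoned that the ethoxy oxygen would push electron density onto C6 and leave C2 as the electrophilic end of the alkene. It supposed that the two methyl groups on C6 should add to that carbon's electron richness, which is probably mistaken, as they push π density towards C2. On the forecaster's reasoning, matching ends would then join C4 to C2 and C9 to C6. The forecaster judged that the methyl groups at the C9-C6 contact would count against that pairing, yet it expected that they would only trim the electronic preference. The forecaster expected that the methyl-bearing carbon at substituted carbon path would have the lower barrier.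

The level is ωB97M-V/def2-TZVP//B3LYP-D3(BJ)/def2-SVP in the gas phase, the energies are given in electronic energy and a barrier is counted from the separated molecules, unless something else is named. For the barriers themselves, the blind forecast that the methyl-bearing carbon at substituted carbon path would have the lower barrier does not hold: the barrier in electronic energy above the separated molecules at ωB97M-V/def2-TZVP//B3LYP-D3(BJ)/def2-SVP in the gas phase on the methyl-bearing carbon at unsubstituted carbon path, 12.6 kcal/mol, and that on the methyl-bearing carbon at substituted carbon path, 11.9 kcal/mol, are about the same.

Now we follow each path to its transition state, one at a time, and ask where the two new carbon-carbon contacts stand. One convention for what comes next: charges are IAO charges and bond orders are Wiberg bond orders in the IAO basis, at B3LYP-D3(BJ)/def2-SVP. The optimised saddle point shows lengths of 2.34 Å for C9-C6 and 2.54 Å for C4-C2 at the transition state of the methyl-bearing carbon at substituted carbon path. Read as progress, at the transition state of the methyl-bearing carbon at substituted carbon path, C9-C6 and C4-C2 are about equally far along. Turning to the other path, the calculation has lengths of 2.34 Å for C9-C2 and 2.52 Å for C4-C6 at the transition state of the methyl-bearing carbon at unsubstituted carbon path. At the transition state of the methyl-bearing carbon at unsubstituted carbon path, C9-C2 and C4-C6 are about equally far along. Where do these saddle points lie along the way from the partners to the ring? The transition state is early in both paths.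

How do the two paths stand side by side? In the calculation, the barrier in electronic energy above the separated molecules at ωB97M-V/def2-TZVP//B3LYP-D3(BJ)/def2-SVP in the gas phase of the methyl-bearing carbon at substituted carbon path and that of the methyl-bearing carbon at unsubstituted carbon path lie 0.7 kcal/mol apart, which counts as about the same. The methyl-bearing carbon at substituted carbon path and the methyl-bearing carbon at unsubstituted carbon path lie too close to name a winner.

What about the charges on the ylide carbons at the two saddle points? At C9, the charge on C9 at the transition state of the methyl-bearing carbon at unsubstituted carbon path, 0.07 e, and that at the transition state of the methyl-bearing carbon at substituted carbon path, 0.07 e, are about the same. At C4, the charge on C4 at the transition state of the methyl-bearing carbon at unsubstituted carbon path, -0.26 e, is more positive than that at the transition state of the methyl-bearing carbon at substituted carbon path, -0.29 e.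

Now we go on to the two rings at the end of the paths, where the reaction energy in electronic energy between the separate, relaxed molecules of the two sides at ωB97M-V/def2-TZVP//B3LYP-D3(BJ)/def2-SVP in the gas phase on the methyl-bearing carbon at unsubstituted carbon path, -75.2 kcal/mol, and that on the methyl-bearing carbon at substituted carbon path, -75.5 kcal/mol, are about the same.

We close with a second look at the barriers: the barrier in electronic energy above the separated molecules at B3LYP-D3(BJ)/def2-SVP in the gas phase on the methyl-bearing carbon at unsubstituted carbon path, 9.7 kcal/mol, and that on the methyl-bearing carbon at substituted carbon path, 8.8 kcal/mol, are about the same.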